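In `O=[C:4]([N:9]=[N+:7]=[N-:3])[CH2:6]Oc1ccccc1` the carbonyl carbon C4 carries three things: its oxygen, the azide chain that begins at N9 and runs through N7 to N3, and the methylene carbon C6. C6 in turn is bound to the oxygen of a phenoxy group. The products are `[N:3]#[N:7]` and `O=[C:4]=[N:9][CH2:6]Oc1ccccc1`. To get there, C6-C4 breaks, C6-N9 forms and N9-N7 breaks, so the methylene group moves from the carbonyl carbon to the neighbouring nitrogen while the outer two nitrogens leave.

From the structures alone, the forecaster reasoned that the shift of C6 and the departure of dinitrogen would share one transition state. It thought that the ether oxygen on C6 could lend electron density to the migrating carbon, and it expected the barrier to be somewhat eased by that. The forecaster pictured a saddle point at which the loss of dinitrogen would be comparatively advanced while the new bond to N9 would be only partly made. It argued that the leaving fragment would already be tightening toward its triple bond, so N9-N7 should have given up a good share of its bonding.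

The geometry comes next. The optimised saddle point has C6-N9 at 2.23 Å and C6-C4 at 1.64 Å and N9-N7 at 1.77 Å at the transition state. For reference, the starting minimum shows N9-N7 measuring 1.24 Å at the reactant end of the path and C6-C4 measuring 1.52 Å, and the isocyanate has C6-N9 measuring 1.44 Å at the product end of the path. On the migrating contact, the blind forecast of 2.00 Å for C6-N9 at the transition state is 0.23 Å shorter than the calculated value. The forecast of 1.65 Å for N9-N7 is 0.12 Å shorter than the calculated value and counts as a hit.

How far has each bond come? In what follows, by bond order is meant the Wiberg bond order in the IAO basis, by charge the IAO charge, at B3LYP-D3(BJ)/def2-SVP. The analysis finds that N9-N7 stands at 65% of its change in bond order at the transition state, whereas C6-N9 stands at 12% of its change in bond order and C6-C4 stands at 23% of its change in bond order. Concerning relative progress, the blind forecast that N9-N7 would be further along than C6-N9 at the transition state holds: at the transition state, C6-N9 is less advanced than N9-N7. The same ordering appears when the whole path is traced: along the path N9-N7 changes before C6-N9, and along the path N9-N7 changes before C6-C4. As to its form, the path has a single stage, and the transition state is early.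

The energies remain. For these, the level is ωB97M-V/def2-TZVP//B3LYP-D3(BJ)/def2-SVP in the gas phase and the energies are given in electronic energy, unless something else is named; a barrier is counted from the minimum at the reactant end of the path. The climb to the saddle point comes out as a barrier of 29.2 kcal/mol in electronic energy above the minimum at the reactant end of the path at ωB97M-V/def2-TZVP//B3LYP-D3(BJ)/def2-SVP in the gas phase. Beyond it the step ends with a reaction energy in electronic energy between the minima at the two ends of the path at ωB97M-V/def2-TZVP//B3LYP-D3(BJ)/def2-SVP in the gas phase that comes to -59.7 kcal/mol. The value depends on the functional and basis chosen: on the geometries optimised at B3LYP-D3(BJ)/def2-SVP, the saddle point's and those of the minima on both sides, the barrier in electronic energy above the minimum at the reactant end of the path in the gas phase comes to 35.7 kcal/mol at B3LYP-D3(BJ)/def2-SVP, 30.2 kcal/mol at B3LYP-D3(BJ)/def2-TZVP, 41.1 kcal/mol at PBE0-D3(BJ)/def2-SVP, 32.5 kcal/mol at ωB97X-D/6-311+G(d,p) and 29.2 kcal/mol at ωB97M-V/def2-TZVP. With respect to the height, the blind forecast of 27.0 kcal/mol for the barrier in electronic energy above the minimum at the reactant end of the path at ωB97M-V/def2-TZVP//B3LYP-D3(BJ)/def2-SVP in the gas phase lies 2.2 kcal/mol under the calculated value.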